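Here is today's problem. Take the reaction `C[CH2:7][C@H:6]1O[C@H]2[CH2:8][C@H:5]21>>C/[CH:7]=[CH:6]\OC1[CH:8]=[CH:5]1.[H][H]`. How high is the barrier, and what is the reaction energy? Energies are given in electronic energy at ωB97X-D3/def2-TZVP in the gas phase, unless something else is named, and a barrier is counted from the reactant as the data set optimised it. The energies at ωB97X-D3/def2-TZVP are those of the data set of Grambow, Pattanaik and Green; the set checked that the motion of the imaginary mode fits the bonds that change and reports no path followed down from the saddle point; bond orders, charges and any energy named at B3LYP-D3(BJ)/def2-SVP are ours, on the data set's geometries.

Begin with the reactant as drawn, `C[CH2:7][C@H:6]1O[C@H]2[CH2:8][C@H:5]21`. You see an oxygen-containing ring of four atoms joined to a cyclopropane, and an ethyl group on C6. C7 is the methylene carbon of that ethyl group and carries H7. C8 is the methylene carbon of the cyclopropane and carries H8. C5 is bonded both to C6 and to C8.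

Now look at the product side, `C/[CH:7]=[CH:6]\OC1[CH:8]=[CH:5]1` and `[H][H]`. Which bonds have to change? C7-H7 breaks and C8-H8 breaks. The two hydrogens are bonded to each other in the product, so H7-H8 forms. C6-C5 breaks, which opens the ring of four atoms. C7-C6 rises to a double bond, and C8-C5 rises to a double bond inside the small ring.

What kind of transition state does that ask for? Count the reacting atoms around: H7, C7, C6, C5, C8, H8. They form a ring of six atoms.

How far apart are these atoms at the saddle point? The calculation gives 0.89 Å for H7-H8 and 1.53 Å for C7-H7 and 2.25 Å for C6-C5 and 1.49 Å for C8-H8 at the transition state. For the new bond you can set beside this an H7-H8 distance of 0.75 Å in the products as the data set optimised them together.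

How far has each bond come? A word on terms before the answer: by bond order is meant the Wiberg bond order in the IAO basis, by charge the IAO charge, at B3LYP-D3(BJ)/def2-SVP on the data set's geometries. For the bond between the two hydrogens, H7-H8 has made 53% of its change in bond order at the transition state. For the two bonds from carbon to hydrogen, C7-H7 and C8-H8 are about equally far along at the transition state. For the ring bond, at the transition state, C6-C5 and C7-H7 are about equally far along. Across the set, the four forming and breaking bonds have made 62% of their change in bond order on average at the transition state, and the calculation gives a synchronicity of 0.95 at the transition state. The two bonds that turn double show a C7-C6 bond order of 1.50 at the transition state and a C8-C5 bond order of 1.46. Where does that place the saddle point? The verdict of the calculation is that the saddle point is late.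

Is charge built up on the two hydrogens? At the saddle point the calculation gives H7 with a charge of 0.06 e at the transition state and H8 with a charge of 0.02 e.

Now the energies. How high is the climb? The calculation gives a 104.6 kcal/mol barrier in electronic energy at ωB97X-D3/def2-TZVP in the gas phase (above the reactant as the data set optimised it). Where does the product side stand? It gives a reaction energy of 53.3 kcal/mol in electronic energy at ωB97X-D3/def2-TZVP in the gas phase (between the two sides as the data set optimised them). And for the way back, adding the hydrogen molecule to the two double bonds? There the calculation gives a reverse barrier of 51.3 kcal/mol in electronic energy at ωB97X-D3/def2-TZVP in the gas phase (above the products as the data set optimised them together, as one complex).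

Answer: a barrier of 104.6 kcal/mol in electronic energy at ωB97X-D3/def2-TZVP in the gas phase (above the reactant as the data set optimised it); a reaction energy of 53.3 kcal/mol in electronic energy at ωB97X-D3/def2-TZVP in the gas phase (between the two sides as the data set optimised them).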